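I begin with what the forecaster could see. It had the two drawn structures, the list of bonds that change, the method and the medium. It had no energy, no length and no bond order from any calculation.

Let me read the structures myself. The reactant is `C[CH2:9][N:7](N)N[C:2](N)=[O:5]`. The product is `C[CH2:9][O:5][C:2]1(N)N[N:7]1N`. The ethyl group hangs on N7 by its methylene carbon C9. C2 is the carbonyl carbon and O5 is its oxygen. One nitrogen sits between N7 and C2. In the product C9 is bonded to O5. N7 is bonded to C2. So a three-membered ring appears, made of C2, N7 and the nitrogen between them. Bond by bond: N7-C2 forms. C9-O5 forms. C9-N7 breaks. C2-O5 drops to a single bond. The reacting atoms C9, N7, C2 and O5 make a ring of four at the saddle point. I commit to that and go on.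

Now the forecaster's reasoning. The forecaster reasoned that the bond to be cut is a strong single bond to a primary carbon with nothing to stabilise it. It pictured C9 held between N7 and O5 by two long partial bonds. The forecaster argued that giving up the carbonyl double bond for a small ring with two nitrogens would put the product high above the reactant. From that it inferred that the transition state should look like the product. It expected the breaking bond to be stretched long, and it expected the forming carbon-oxygen bond to be the shorter of the two. The forecaster thought the amino groups might soften the cost, but it expected that help to fall short of making the step easy. The barrier was therefore expected to be very high.

Next, the geometry. The calculation gives 1.50 Å for N7-C2 and 2.23 Å for C9-O5 and 2.23 Å for C9-N7 at the transition state. I want to know how much bonding stands behind those lengths. For that, the charges are IAO charges and the bond orders are of Wiberg's kind, in the IAO basis, at B3LYP-D3(BJ)/def2-SVP on the data set's geometries. The calculation gives a bond order of 0.77 for N7-C2 at the transition state, and a bond order of 1.24 for C2-O5. For the two bonds to the methylene carbon it gives a bond order of 0.33 for C9-O5 and a bond order of 0.34 for C9-N7. On how far each has come: N7-C2 has made 83% of its change in bond order, and C9-O5 has made 36% of its change in bond order. For the breaking bond, C9-N7 has made 65% of its change in bond order. Side by side in this one picture, at the transition state, C9-N7 is further along than C9-O5. And over all three, on average the three forming and breaking bonds stand at 61% of their change in bond order at the transition state.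

Now I need energies. A word on convention: energies are given in electronic energy at B3LYP-D3/TZVP in the gas phase, unless something else is named, and a barrier is counted from the reactant as the data set optimised it on its own. The energies are the RGD1 data set's own, at B3LYP-D3/TZVP; the set assigned the saddle point to this reaction with a trained classifier and reports no path followed from it at a DFT level; bond orders and charges are ours, at B3LYP-D3(BJ)/def2-SVP on the data set's geometries. For the climb the calculation gives a barrier of 99.5 kcal/mol in electronic energy at B3LYP-D3/TZVP in the gas phase (above the reactant as the data set optimised it on its own). Between the two sides it gives a reaction energy of 46.6 kcal/mol in electronic energy at B3LYP-D3/TZVP in the gas phase (between the molecules of the two sides, each as the data set optimised it on its own). For the back reaction it gives a 52.9 kcal/mol reverse barrier in electronic energy at B3LYP-D3/TZVP in the gas phase (above the product as the data set optimised it on its own).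

Now the verdicts, one item at a time. On the look of the saddle point: the blind forecast that the transition state would be late holds: this is a late transition state. On the breaking bond: the blind forecast of 2.15 Å for C9-N7 at the transition state came out 0.08 Å too short, which counts as a hit. On the new bond to oxygen: the forecast of 2.00 Å for C9-O5 came out 0.23 Å too short. On the height: the blind forecast of 64.0 kcal/mol for the barrier in electronic energy at B3LYP-D3/TZVP in the gas phase (above the reactant as the data set optimised it on its own) came out 35.5 kcal/mol too low.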